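Start with what sits on the reacting atoms. On the left stands `FC(F)(F)[C:7]([CH:9]=[CH2:2])=[O:6]`. The trifluoromethyl group sits on the carbonyl carbon C7, and the vinyl group next to it has C9 as its inner carbon and C2 as its methylene end. The four atoms O6, C7, C9 and C2 make up the heterodiene. Its partner is `C1CO[CH:1]=[CH:5]C1`, a six-membered ring holding one oxygen, with its double bond between C1 and C5. C1 carries the ring oxygen directly, and C5 carries a ring methylene. On the right stands one molecule, `FC(F)(F)[C:7]1=[CH:9][CH2:2][C@H:5]2CCCO[C@H:1]2[O:6]1`. The step drawn here, read from left to right, is a hetero-Diels-Alder reaction of a heterodiene with an alkene.

Two bonds form. C2-C5 forms between the methylene end and the ring carbon C5, and O6-C1 forms between the carbonyl oxygen and the ring carbon C1. C7-O6 drops to a single bond. C2-C9 drops to a single bond. C5-C1 drops to a single bond. C9-C7 rises to a double bond. A new ring closes through O6, C1, C5, C2, C9 and C7, six atoms in all, fused to the old ring along C5-C1. C1 now bears two oxygens, O6 and the old ring oxygen. C5 and C1 are each drawn as stereocentres with one hydrogen.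

The geometries, the harmonic frequencies and the energies all come from one level, B3LYP-D3(BJ)/def2-SVP in the gas phase; a reaction energy here is the product side's energy less the reactant side's, taken between the separate, relaxed molecules of the two sides; in this class two molecules become one; each species counts as an ideal gas at 1 atm, 298.15 K. This step has an electronic reaction energy of -37.4 kcal/mol; in free energy it stands at -17.8 kcal/mol: a correction of +19.6 kcal/mol. +16.0 kcal/mol is the entropy term by itself: two freely moving molecules have become one, which trades translation and rotation for vibration; beside the entropy term stands +3.6 kcal/mol of zero-point energy and thermal enthalpy. For the 22,021 computed steps of whatever class in which two molecules become one, the largest with 28 non-hydrogen atoms, +18.1 kcal/mol is the median correction, and from +16.1 kcal/mol to +19.7 kcal/mol lie four in five; for a similar step of a class not counted here: add 18.1 kcal/mol to its electronic reaction energy; margin 2.0 kcal/mol. That count is mostly of cycloadditions, though, and a whole class of any kind can lie outside its margin, often at about 15 kcal/mol. The 174 steps counted for this class have their median correction at +19.1 kcal/mol, and four in five of the corrections lie between +18.3 kcal/mol and +19.8 kcal/mol; this step lies inside that range. On a further step of the class the estimate of the reaction energy in free energy is its electronic reaction energy plus 19.1 kcal/mol, give or take 0.8 kcal/mol, that range's farthest reach from its median; a margin here is on the correction alone, not on the reaction energy's own accuracy. This step by the coarser rule: -19.3 kcal/mol, against -17.8 kcal/mol from the calculation, a gap of 1.5 kcal/mol, inside that rule's margin of 2.0 kcal/mol. With the class known, -37.4 kcal/mol plus 19.1 kcal/mol comes to -18.3 kcal/mol, which leaves 0.5 kcal/mol to the computed -17.8 kcal/mol, inside the class's margin of 0.8 kcal/mol; of the two the class's rule lands nearer.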